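In `Cl[c:2]1[cH:9][cH:5][cH:3]o1` a five-membered ring holds one oxygen, and the two carbons beside that oxygen are C2 and C3. C2 bears the chlorine; C3 bears a hydrogen. In `[CH2:6]=[CH:7]C(=O)N(C)C` the alkene C6-C7 has a methylene end, C6, while C7 is attached to the carbonyl carbon of the dimethylamide group. The product `CN(C)C(=O)[C@H:7]1[CH2:6][C@@:2]2(Cl)[CH:9]=[CH:5][C@@H:3]1O2` shows what must happen. C2-C6 forms and C3-C7 forms, C6-C7 drops to a single bond, C2-C9 and C5-C3 each drop to a single bond, and C9-C5 rises to a double bond. The ring oxygen ends as a bridge between C2 and C3. The reacting atoms form a ring of six at the endo transition state, where the amide carbonyl group is s-cis to the C6-C7 double bond.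

From the structures alone, the forecaster reasoned that the furan ring must give up its cyclic stabilisation on the way to the saddle point, so that the climb should exceed that of an open-chain diene. The forecaster judged the tertiary amide to be a weak help to the alkene, because the nitrogen lone pair was thought to feed the carbonyl group. The chlorine was expected to make C2 a poorer reaction partner. For the reaction energy, the forecaster argued that the gain from the new bonds would be partly cancelled by the loss of that stabilisation and by the cost of the bicyclic frame.

On conventions: what follows is electronic energy at ωB97M-V/def2-TZVP on geometries from B3LYP-D3(BJ)/def2-SVP in the gas phase wherever nothing else is named, with each barrier counted from the separated molecules. For this saddle point the calculation gives a 17.0 kcal/mol barrier in electronic energy above the separated molecules at ωB97M-V/def2-TZVP//B3LYP-D3(BJ)/def2-SVP in the gas phase. The blind forecast of 22.0 kcal/mol for the barrier in electronic energy above the separated molecules at ωB97M-V/def2-TZVP//B3LYP-D3(BJ)/def2-SVP in the gas phase was 5.0 kcal/mol too high. Product and reactants are separated by a reaction energy in electronic energy between the separate, relaxed molecules of the two sides at ωB97M-V/def2-TZVP//B3LYP-D3(BJ)/def2-SVP in the gas phase that comes to -19.7 kcal/mol. As to that quantity, the blind forecast of -15.0 kcal/mol for the reaction energy in electronic energy between the separate, relaxed molecules of the two sides at ωB97M-V/def2-TZVP//B3LYP-D3(BJ)/def2-SVP in the gas phase was 4.7 kcal/mol too high.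

The starting point of the count comes next. With the other zero, the same saddle point shows a 22.5 kcal/mol barrier in electronic energy above the complex of the two partners at ωB97M-V/def2-TZVP//B3LYP-D3(BJ)/def2-SVP in the gas phase. At the level of the geometries, counted from the complex of the two partners the barrier in electronic energy at B3LYP-D3(BJ)/def2-SVP in the gas phase is 7.5 kcal/mol higher than counted from the separated molecules. One caution: in a basis of this size each partner borrows the other's basis functions once the two are close, which lowers the complex and the transition state by a few kcal/mol against the separated molecules (basis-set superposition).

The level of theory can be varied on fixed geometries: the barrier in electronic energy above the separated molecules in the gas phase, always with the saddle point and the minima on both sides as optimised at B3LYP-D3(BJ)/def2-SVP, comes to 13.1 kcal/mol at B3LYP-D3(BJ)/def2-SVP, 14.6 kcal/mol at M06-2X/6-311+G(d,p), 17.2 kcal/mol at ωB97X-D/6-311+G(d,p), 19.7 kcal/mol at ωB97X-D/def2-TZVP and 17.0 kcal/mol at ωB97M-V/def2-TZVP. The continuum solvent models remain. For acetonitrile, going from the gas phase to the SMD (solvation model based on density) continuum model of acetonitrile at B3LYP-D3(BJ)/def2-SVP, in electronic energy, moves the barrier, counted from the separated molecules, by 0.2 kcal/mol, which counts as about the same. For toluene, going from the gas phase to the SMD (solvation model based on density) continuum model of toluene at B3LYP-D3(BJ)/def2-SVP, in electronic energy, moves the barrier, counted from the separated molecules, by 0.4 kcal/mol, which counts as about the same.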